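Begin with the groups that sit on and next to the reacting atoms in this reaction: `C1CO[B:5]([CH2:8][CH:6]=[CH2:9])O1.c1csc([CH:7]=[O:3])c1>>c1csc([C@H:7]([CH2:9][CH:6]=[CH2:8])[O:3][B:5]2OCCO2)c1`. As drawn, from left to right, this step is an allylboration of an aldehyde. What does B5 carry? It stands in a five-membered ring with two oxygens and two carbons, and its third bond goes to C8, a methylene carbon. C8 is joined to C6, which bears one hydrogen, and C6 carries a double bond to C9, a methylene end. And the other molecule? C7 is an aldehyde carbon: it bears one hydrogen, a double bond to O3, and a thiophene ring, attached at the ring carbon next to sulfur. That ring has five atoms, sulfur and four carbons.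

Which bonds change? C9-C7 forms, so the carbon that reaches the aldehyde carbon is the end of the three-carbon chain away from boron. B5-O3 forms as well, and C8-B5 breaks: boron gives up its carbon and takes the aldehyde oxygen. Along the chain, C6-C8 rises to a double bond and C9-C6 drops to a single bond, while O3-C7 drops to a single bond. At the saddle point B5, O3, C7, C9, C6 and C8 make up a ring of six atoms, a chair.

What is new in the product, `[CH2:8]=[CH:6][CH2:9][C@H:7]([O:3][B:5]1OCCO1)c1cccs1`? C7 now bears a hydrogen, the thiophene ring, O3 and C9; B5 bears three oxygens, O3 and the two of its ring; and C8 is the methylene end of the new double bond to C6.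

Counted from the separated molecules: electronic energies, gas phase, geometries from B3LYP-D3(BJ)/def2-SVP throughout. This step's barrier reads 14.2 kcal/mol at B3LYP/def2-SVP and 3.2 kcal/mol at B3LYP-D3(BJ)/def2-SVP, a move by -11.0 kcal/mol. The class's own record, 70 steps computed alike: a median move of -9.2 kcal/mol, eight of ten from -10.1 kcal/mol to -7.9 kcal/mol: this step lies under the lower end of that span. Add the class's median to a barrier at B3LYP/def2-SVP: in eight of ten or more of these steps the sum lay within 1.3 kcal/mol of the barrier at B3LYP-D3(BJ)/def2-SVP; on a next step of the class allow for as much. On this step itself 14.2 kcal/mol with the median added gives 5.0 kcal/mol, 1.8 kcal/mol from the 3.2 kcal/mol at B3LYP-D3(BJ)/def2-SVP: outside that allowance; taken as it is, the barrier at B3LYP/def2-SVP misses that at B3LYP-D3(BJ)/def2-SVP by 11.0 kcal/mol; this step is one of the 70 steps counted. On the same geometries the more reliable ωB97M-V/def2-TZVP gives this step a barrier of 10.8 kcal/mol.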